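Let's read this one together: `C[C@@H:2]1[S:3][CH:5]=[C:1]1c1ccoc1>>C/[CH:2]=[C:1](\c1ccoc1)[CH:5]=[S:3]`. On the left you see a four-membered ring holding one sulfur atom and three carbon atoms. What sits on the reacting atoms? C2 bears a methyl group and a hydrogen, C5 bears a hydrogen, and C1 bears a furan ring.

Now compare the two sides. S3-C2 breaks, S3-C5 rises to a double bond, C1-C2 rises to a double bond, and C5-C1 drops to a single bond. The step drawn here, read from left to right, is a four-electron ring opening of a 2H-thiete.

The saddle point and the minima on both sides were optimised at B3LYP-D3(BJ)/def2-SVP in the gas phase, and every other level here is a single point on those geometries. So what are your open questions? How high is the barrier at each level, what is the reaction energy at each, and how far does each level stand from the geometry's own?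

Let us fix the ground: barriers are counted from the reactant at its lowest located minimum; unless something else is named they are given in electronic energy, in the gas phase, at B3LYP-D3(BJ)/def2-SVP. The calculation gives a barrier of 22.7 kcal/mol in electronic energy above the reactant at its lowest located minimum at B3LYP-D3(BJ)/def2-SVP in the gas phase. Which levels share the basis set of the geometry's own level? There are two, and the first shows a barrier of 26.3 kcal/mol in electronic energy above the reactant at its lowest located minimum at PBE0-D3(BJ)/def2-SVP//B3LYP-D3(BJ)/def2-SVP in the gas phase. The second shows a barrier of 27.7 kcal/mol in electronic energy above the reactant at its lowest located minimum at ωB97X-D/def2-SVP//B3LYP-D3(BJ)/def2-SVP in the gas phase. Three levels with other basis sets remain. The first of them shows a barrier of 27.0 kcal/mol in electronic energy above the reactant at its lowest located minimum at M06-2X/6-311+G(d,p)//B3LYP-D3(BJ)/def2-SVP in the gas phase. The next shows a barrier of 28.2 kcal/mol in electronic energy above the reactant at its lowest located minimum at M06-2X/def2-TZVP//B3LYP-D3(BJ)/def2-SVP in the gas phase. The third shows a barrier of 28.0 kcal/mol in electronic energy above the reactant at its lowest located minimum at ωB97M-V/def2-TZVP//B3LYP-D3(BJ)/def2-SVP in the gas phase.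

Now the reaction energies, in the same order. You start from a reaction energy of -4.7 kcal/mol in electronic energy between the separate, relaxed molecules of the two sides at B3LYP-D3(BJ)/def2-SVP in the gas phase. The two levels with the shared basis set give a reaction energy of 0.1 kcal/mol in electronic energy between the separate, relaxed molecules of the two sides at PBE0-D3(BJ)/def2-SVP//B3LYP-D3(BJ)/def2-SVP in the gas phase and a reaction energy of -0.7 kcal/mol in electronic energy between the separate, relaxed molecules of the two sides at ωB97X-D/def2-SVP//B3LYP-D3(BJ)/def2-SVP in the gas phase. The remaining three give a reaction energy of -2.0 kcal/mol in electronic energy between the separate, relaxed molecules of the two sides at M06-2X/6-311+G(d,p)//B3LYP-D3(BJ)/def2-SVP in the gas phase, then a reaction energy of -1.0 kcal/mol in electronic energy between the separate, relaxed molecules of the two sides at M06-2X/def2-TZVP//B3LYP-D3(BJ)/def2-SVP in the gas phase, and then a reaction energy of 0.0 kcal/mol in electronic energy between the separate, relaxed molecules of the two sides at ωB97M-V/def2-TZVP//B3LYP-D3(BJ)/def2-SVP in the gas phase.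

What separates each level from the geometry's own, barrier by barrier? Take the levels once more in that order. Going from B3LYP-D3(BJ)/def2-SVP to PBE0-D3(BJ)/def2-SVP//B3LYP-D3(BJ)/def2-SVP, in electronic energy in the gas phase, raises the barrier, counted from the reactant at its lowest located minimum, by 3.7 kcal/mol. Next, going from B3LYP-D3(BJ)/def2-SVP to ωB97X-D/def2-SVP//B3LYP-D3(BJ)/def2-SVP, in electronic energy in the gas phase, raises the barrier, counted from the reactant at its lowest located minimum, by 5.0 kcal/mol. Turning to the other basis sets, going from B3LYP-D3(BJ)/def2-SVP to M06-2X/6-311+G(d,p)//B3LYP-D3(BJ)/def2-SVP, in electronic energy in the gas phase, raises the barrier, counted from the reactant at its lowest located minimum, by 4.3 kcal/mol. After that, going from B3LYP-D3(BJ)/def2-SVP to M06-2X/def2-TZVP//B3LYP-D3(BJ)/def2-SVP, in electronic energy in the gas phase, raises the barrier, counted from the reactant at its lowest located minimum, by 5.5 kcal/mol. Finally, going from B3LYP-D3(BJ)/def2-SVP to ωB97M-V/def2-TZVP//B3LYP-D3(BJ)/def2-SVP, in electronic energy in the gas phase, raises the barrier, counted from the reactant at its lowest located minimum, by 5.3 kcal/mol.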